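`CC(=O)N(C)[C@@H:8](C)[C:4](=O)[CH:1]=[N+:2]=[N-:9]`

Which bonds have to be made and broken among C8, C4, C1 and N2 in `CC(=O)N(C)[C@@H:8](C)[C:4](=O)[CH:1]=[N+:2]=[N-:9]>>CC(=O)N(C)[C@@H:8](C)[CH:1]=[C:4]=O.[N:2]#[N:9]`? As drawn, from left to right, this step is a Wolff rearrangement. One bond forms, C8-C1, and two break, C8-C4 and C1-N2.

What is the reactant? `CC(=O)N(C)[C@@H:8](C)[C:4](=O)[CH:1]=[N+:2]=[N-:9]` is a diazoketone. Its chain runs from C8 through the carbonyl carbon C4 to C1, which carries one hydrogen and is doubly bonded to N2. N2 bears a formal positive charge, and N9, the terminal atom, a formal negative charge. C8 is drawn as a stereocentre and carries a hydrogen, a methyl group and an amide nitrogen, which has a methyl group and an acetyl group of its own.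

What becomes of the two nitrogen atoms? They leave as dinitrogen, `[N:2]#[N:9]`, in which neither atom has a formal charge. N2-N9, drawn double in the reactant, rises to a triple bond.

What becomes of the carbon chain? C8 passes from C4 to C1. C4-C1 rises to a double bond. The product `CC(=O)N(C)[C@@H:8](C)[CH:1]=[C:4]=O` is a ketene: C1 carries C8 and one hydrogen, and C4 has two neighbours, C1 and the oxygen, each joined by a double bond.

Every barrier is taken from the reactant at its lowest located minimum; a solvent model enters by single points alone, on the geometries optimised in the gas phase; barriers are told in electronic energy, at B3LYP-D3(BJ)/def2-SVP. This step's barrier is 43.0 kcal/mol in a conductor-like polarizable continuum model of acetonitrile and 43.4 kcal/mol in the SMD (solvation model based on density) continuum model of acetonitrile; that makes a shift of +0.4 kcal/mol. Among the steps counted for the class, 110 in all, the median of the shifts is +0.6 kcal/mol, and +0.3 kcal/mol to +0.8 kcal/mol is the span of eight in ten; this step is one of the counted; it lies within that span. With a further step of the class in view, the barrier in the SMD model of acetonitrile is estimated as the one in the conductor-like model of acetonitrile plus 0.6 kcal/mol; the margin on that is 0.3 kcal/mol, the span's greatest distance from the median; the margin speaks of the shift alone and leaves open whether either model is right. This step's barrier by the rule is 43.0 kcal/mol plus 0.6 kcal/mol, which is 43.6 kcal/mol; the barrier computed in the SMD model of acetonitrile is 43.4 kcal/mol; the gap, 0.2 kcal/mol, lies inside the margin; without the 0.6 kcal/mol of the rule the gap is 0.4 kcal/mol. On the same geometries the more reliable ωB97M-V/def2-TZVP puts this step's gas-phase barrier 7.3 kcal/mol lower than B3LYP-D3(BJ)/def2-SVP does.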